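I start with the groups around the reacting atoms in `C1CC1[N+:5](=[CH2:8])[O-:6].CO/[CH:3]=[CH:4]/C#N>>CO[C@H:3]1[CH2:8][N:5](C2CC2)[O:6][C@@H:4]1C#N`. C3 carries the methoxy group and C4 carries the cyano group. N5 carries the cyclopropyl ring and a positive formal charge. O6 carries a negative formal charge, and C8 is a bare methylene end. C8-C3 and O6-C4 are the two new bonds. C8-N5 and C3-C4 each drop to a single bond. The product is a ring of five atoms.

The step drawn here, read from left to right, is a 1,3-dipolar cycloaddition of a nitrone to an alkene.

What should the barrier look like from the structures alone? The forecaster mistook C8 for the nucleophilic end of the dipole, which in a nitrone is the oxygen. From that premise it reasoned that C8 should seek the carbon bearing the cyano group, wrongly treating that carbon as the alkene's electrophilic end, which is C3. Here C8 would have to join the methoxy-bearing carbon instead. The forecaster expected a poorer orbital match from that pairing. It expected a barrier somewhat higher than for a plain activated alkene.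

What about the energy of the whole step? The forecaster reasoned that trading the carbon-carbon pi bond and the nitrone pi system for two sigma bonds would release much energy. It expected lost conjugation in the alkene and the cost of the new ring to temper that gain.

Now I need real energies, and I fix their meaning here: unless the sentence names something else, read every energy as electronic energy at ωB97M-V/def2-TZVP on geometries from B3LYP-D3(BJ)/def2-SVP in the gas phase and every barrier as measured from the separated molecules. The transition state computed for this step is the endo one; the exo one lies lower in energy. The calculation gives a barrier of 20.3 kcal/mol at ωB97M-V/def2-TZVP//B3LYP-D3(BJ)/def2-SVP in the gas phase, in electronic energy, above the separated molecules. The blind forecast of 14.5 kcal/mol for the barrier in electronic energy above the separated molecules at ωB97M-V/def2-TZVP//B3LYP-D3(BJ)/def2-SVP in the gas phase was 5.8 kcal/mol too low.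

I keep the geometries and change the method: the barrier in electronic energy above the separated molecules in the gas phase, always with the saddle point and the minima on both sides as optimised at B3LYP-D3(BJ)/def2-SVP, comes to 13.2 kcal/mol at B3LYP-D3(BJ)/def2-SVP, 12.4 kcal/mol at B3LYP-D3(BJ)/6-31G(d), 15.9 kcal/mol at M06-2X/6-31G(d), 20.5 kcal/mol at ωB97X-D/def2-TZVP and 20.3 kcal/mol at ωB97M-V/def2-TZVP. I take each shift in turn. From B3LYP-D3(BJ)/def2-SVP to B3LYP-D3(BJ)/6-31G(d)//B3LYP-D3(BJ)/def2-SVP the barrier, counted from the separated molecules, moves by 0.8 kcal/mol: the two values count as about the same; both barriers are in electronic energy in the gas phase. From B3LYP-D3(BJ)/def2-SVP to M06-2X/6-31G(d)//B3LYP-D3(BJ)/def2-SVP the barrier, counted from the separated molecules, rises by 2.7 kcal/mol; both barriers are in electronic energy in the gas phase. From B3LYP-D3(BJ)/def2-SVP to ωB97X-D/def2-TZVP//B3LYP-D3(BJ)/def2-SVP the barrier, counted from the separated molecules, rises by 7.3 kcal/mol; both barriers are in electronic energy in the gas phase.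

Where does the step lead? The path ends with a reaction energy of -1.2 kcal/mol at B3LYP-D3(BJ)/def2-SVP in the gas phase, in electronic energy, between the minima at the two ends of the path. The same ends carry a reaction energy of -8.7 kcal/mol at ωB97M-V/def2-TZVP//B3LYP-D3(BJ)/def2-SVP in the gas phase, in electronic energy, between the minima at the two ends of the path. The two sides have a reaction energy of -25.6 kcal/mol at ωB97M-V/def2-TZVP//B3LYP-D3(BJ)/def2-SVP in the gas phase, in electronic energy, between the separate, relaxed molecules of the two sides. The blind forecast of -21.0 kcal/mol for the reaction energy in electronic energy between the separate, relaxed molecules of the two sides at ωB97M-V/def2-TZVP//B3LYP-D3(BJ)/def2-SVP in the gas phase was 4.6 kcal/mol too high.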